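In `C=[CH:2][CH:8](C)/[CH:9]=[CH:4]\[NH2:5]>>[H]/[N:5]=[CH:4]/[CH:9]=[CH:8]\C.C=[CH2:2]`, C2-H5 has to be made, and N5-H5 and C8-C2 have to be broken. This step is classed by the bonds that change in it: a carbon-hydrogen bond forms, a carbon-carbon bond breaks, a hydrogen-nitrogen bond breaks, a carbon-carbon single bond becomes a double bond, a carbon-nitrogen single bond becomes a double bond and a carbon-carbon double bond becomes a single bond; the other members are steps that start from one molecule, taken from a public data set and computed anew, that share this pattern. The class takes in which changing bonds share an atom and leaves out all else in a structure; in size the members go up to 9 non-hydrogen atoms. The reactant is one open-chain molecule with an amino group on C4 and a vinyl group on C8. N5 bears H5 and another hydrogen, and C4 bears one hydrogen beside its double bond to C9. C9 also bears one hydrogen. C8 is a saturated carbon that carries a methyl group, a hydrogen, C9 and C2. C2 bears one hydrogen and a double bond to a terminal methylene carbon. As drawn, C8 and N5 stand on the same side of the C9-C4 double bond. N5-C4 rises to a double bond, C9-C4 drops to a single bond and C8-C9 rises to a double bond. At the saddle point the reacting atoms form a ring of six atoms: H5, N5, C4, C9, C8 and C2. One product is ethene, in which C2 now bears the former H5. The other is an imine: N5 is left with one hydrogen, and C4 and the methyl group are drawn on the same side of the new double bond at C8. The geometries come from B3LYP-D3(BJ)/def2-SVP; the barriers, electronic energies in the gas phase, count from the minimum at the reactant end of the path. The barrier of this step: 58.1 kcal/mol at B3LYP/def2-SVP; 57.9 kcal/mol at B3LYP-D3(BJ)/def2-SVP; the move, -0.2 kcal/mol. The 30 steps of its class computed alike show -0.5 kcal/mol in the median for that change, eight of ten between -1.4 kcal/mol and 0.0 kcal/mol: this step lies inside that span. In the median the class hardly moves, by -0.5 kcal/mol: what matters is the allowance; for a next step computed alike expect the barrier at B3LYP-D3(BJ)/def2-SVP within 0.9 kcal/mol of its barrier at B3LYP/def2-SVP plus the class's median: it held in eight of ten or more of these steps. With nothing added this step's barrier at B3LYP/def2-SVP lies 0.2 kcal/mol from the one at B3LYP-D3(BJ)/def2-SVP; the class's median brings it to 57.6 kcal/mol, which is 0.3 kcal/mol off: within the allowance; for this one step adding the median widens the miss. This step belongs to the 30 steps counted. B3LYP-D3(BJ)/def2-SVP puts this step's barrier too low: on the same geometries ωB97M-V/def2-TZVP gives 66.7 kcal/mol.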